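`COC(OC)[C@@H:9]([CH:7]=[CH2:1])[S:8][C:2]#[N:5]`

The ring in which the bonds change counts six reacting atoms at the saddle point, C1, C7, C9, S8, C2 and N5, in the step `COC(OC)[C@@H:9]([CH:7]=[CH2:1])[S:8][C:2]#[N:5]>>COC(OC)/[CH:9]=[CH:7]/[CH2:1][N:5]=[C:2]=[S:8]`. On the left, C9 carries S8, the carbon bearing the two methoxy groups, and the alkene C7-C1, while S8 carries the cyano group, with C2 triple-bonded to N5. On the right, C1 is a methylene end bonded to N5, and N5, C2 and S8 form a chain of two double bonds. Reading across the arrow, N5-C1 forms and S8-C9 breaks. In the same step, C7-C1 drops to a single bond, C9-C7 rises to a double bond, C2-S8 rises to a double bond, and the triple bond N5-C2 becomes a double bond. The step drawn here, read from left to right, is a [3,3]-sigmatropic rearrangement of an allylic cyanate or thiocyanate to an isocyanate or isothiocyanate.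

The saddle point and the minima on both sides were optimised at B3LYP-D3(BJ)/def2-SVP in gas phase. How high does the saddle point stand, how far does that number differ from level to level, and what reaction energy belongs with each barrier? The discussion concerns this one saddle point and these three levels only. Energies are given in electronic energy at B3LYP-D3(BJ)/def2-SVP in the gas phase and a barrier is counted from the reactant at its lowest located minimum, unless something else is named. For the geometries' own level, the calculation gives a barrier that comes to 16.8 kcal/mol in electronic energy above the reactant at its lowest located minimum at B3LYP-D3(BJ)/def2-SVP in the gas phase. Across the whole step it finds a reaction energy that comes to -13.1 kcal/mol in electronic energy between the reactant and the product, each at its lowest located minimum at B3LYP-D3(BJ)/def2-SVP in the gas phase.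

Two further levels stand as single points on these geometries. The first changes the basis set and keeps the functional of the optimisation. This single point yields a barrier that comes to 15.8 kcal/mol in electronic energy above the reactant at its lowest located minimum at B3LYP-D3(BJ)/6-31G(d)//B3LYP-D3(BJ)/def2-SVP in the gas phase. For the step as a whole, its result is a reaction energy that comes to -10.9 kcal/mol in electronic energy between the reactant and the product, each at its lowest located minimum at B3LYP-D3(BJ)/6-31G(d)//B3LYP-D3(BJ)/def2-SVP in the gas phase. Set against B3LYP-D3(BJ)/def2-SVP, B3LYP-D3(BJ)/6-31G(d)//B3LYP-D3(BJ)/def2-SVP moves the barrier, counted from the reactant at its lowest located minimum, by 1.0 kcal/mol: the two values count as about the same; both barriers are in electronic energy in the gas phase.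

The second single point retains the basis set of the optimisation and brings in another functional. Its calculation arrives at a barrier that comes to 24.1 kcal/mol in electronic energy above the reactant at its lowest located minimum at ωB97X-D/def2-SVP//B3LYP-D3(BJ)/def2-SVP in the gas phase. Between the two minima it places a reaction energy that comes to -13.7 kcal/mol in electronic energy between the reactant and the product, each at its lowest located minimum at ωB97X-D/def2-SVP//B3LYP-D3(BJ)/def2-SVP in the gas phase. Set against B3LYP-D3(BJ)/def2-SVP, ωB97X-D/def2-SVP//B3LYP-D3(BJ)/def2-SVP raises the barrier, counted from the reactant at its lowest located minimum, by 7.3 kcal/mol; both barriers are in electronic energy in the gas phase. Outside that comparison, ωB97M-V/def2-TZVP, which benchmarks usually find more accurate, gives this step a barrier of 25.3 kcal/mol and a reaction energy of -5.6 kcal/mol on the same geometries.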